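Bonds to be made and broken in `C[C:2]1=[CH:6][CH:9]=[C:1](c2ncco2)[CH2:5][S:4](=O)(=O)[CH2:3]1>>C[C:2](/[CH:6]=[CH:9]\[C:1](c1ncco1)=[CH2:5])=[CH2:3].O=[S:4]=O`: the two to break are C5-S4 and C3-S4, and the carbon chain takes new double bonds. The step drawn here, read from left to right, is a cheletropic loss of sulfur dioxide from a 2,7-dihydrothiepine 1,1-dioxide to a hexa-1,3,5-triene whose middle double bond is cis along the chain. The reactant `C[C:2]1=[CH:6][CH:9]=[C:1](c2ncco2)[CH2:5][S:4](=O)(=O)[CH2:3]1` is a seven-membered ring of six carbons and one sulfur. S4 carries two oxygens and is bonded to C3 and C5, and both of those carbons are methylene groups with two hydrogens each. Around the ring from C3 comes C2, which bears a methyl group and is double-bonded to C6. C6 and C9 carry one hydrogen each and are joined by a single bond. C9 is double-bonded to C1, and C1 bears an oxazole ring, attached through the ring carbon that lies between its nitrogen and its oxygen, and is bonded to C5. Without S4 the carbons make an open chain of six, running from C3 to C5. C2-C3 rises to a double bond. C5-C1 rises to a double bond. C9-C6 rises to a double bond. C1-C9 drops to a single bond. C6-C2 drops to a single bond. C3 and C5 end as terminal methylene groups, and S4 departs with its two oxygens as `O=S=O`. The triene is `C=C(C)/C=C\C(=C)c1ncco1`. On geometries from B3LYP-D3(BJ)/def2-SVP throughout: electronic energies in the gas phase, with barriers from the reactant at its lowest located minimum. Between M06-2X/def2-TZVP and ωB97M-V/def2-TZVP this step's barrier moves by +2.4 kcal/mol: from 36.1 kcal/mol to 38.5 kcal/mol. Of its class 109 steps are computed alike: for them that move has a median of +2.7 kcal/mol, and eight of ten lie between +2.5 kcal/mol and +3.0 kcal/mol: this step lies under the lower end of that span. What carries over to a next step computed alike is the barrier at M06-2X/def2-TZVP plus the class's median, with an allowance of 0.3 kcal/mol, as an estimate of the barrier at ωB97M-V/def2-TZVP: in the class itself that held for eight of ten or more of the steps. Left as it stands, this step's 36.1 kcal/mol at M06-2X/def2-TZVP lies 2.4 kcal/mol from its barrier at ωB97M-V/def2-TZVP; with the median added the sum reads 38.8 kcal/mol and misses by 0.3 kcal/mol: within the allowance; the allowance is the longer of the span's two sides from the median, so a step beyond the end nearer the median can still lie within the allowance. The 109 steps counted include this step.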